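`CCC(=O)[C:3]1=[CH:1][CH2:4][N:6]=[N:5][C@@H:2]1C>>CCC(=O)/[C:3]([CH:1]=[CH2:4])=[CH:2]\C.[N:6]#[N:5]`

`CCOC(=O)[C:3]1=[CH:1][CH2:4][N:6]=[N:5][C@H:2]1C>>CCOC(=O)/[C:3]([CH:1]=[CH2:4])=[CH:2]\C.[N:6]#[N:5]`

Taken from left to right as drawn, each of the two reactions is a retro-Diels-Alder loss of dinitrogen from a 3,6-dihydropyridazine to a diene.

The propanoyl member and the ethoxycarbonyl member share one frame: on the left-hand side of each stands a single molecule with a six-membered ring of four carbons and two nitrogens, and on the right-hand side stand two molecules, an open-chain diene and a nitrogen molecule. The labels mean the same atoms in both members. Two bonds break, C4-N6 and C2-N5, and these are the two links between the ring carbons and the nitrogens. N5-N6, drawn double on the left, rises to a triple bond on the right. C4-C1 rises to a double bond, and C3-C2 rises to a double bond. C1-C3 drops to a single bond. The diene's chain runs C4, C1, C3, C2. The one change between the members is the group on C3: a propanoyl group in the propanoyl member, an ethoxycarbonyl group in the ethoxycarbonyl member. On the left-hand side this group sits on C3, a ring carbon with a double bond to C1 and a single bond to C2, the carbon that carries N5. On the right-hand side it sits on C3 as well, now an inner carbon of the diene. It therefore stands on an atom whose bonds change, next to C2, which loses its bond to nitrogen.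

Reaction energies are ranked with their signs, the more negative being the lower, and not ranked at 1.0 kcal/mol or less apart; neither kind of energy has structures of its own: structures and harmonic frequencies are those of B3LYP-D3(BJ)/def2-SVP; either member's reaction energy is a difference between the separate, relaxed molecules of the two sides: right-hand side less left-hand side; the level B3LYP-D3(BJ)/def2-SVP and the gas phase are common to the four reaction energies; the conditions behind a free energy are an ideal gas at 1 atm for each molecule, and 298.15 K; one molecule ends as two in both reactions: translation and rotation are gained at the cost of vibration, a gain of entropy that the free energy counts and the electronic energy does not.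

The propanoyl member's reaction energy in electronic energy amounts to -25.8 kcal/mol, the ethoxycarbonyl member's to -27.0 kcal/mol: a difference of 1.2 kcal/mol, and the ethoxycarbonyl member lies lower.

The reaction energies in free energy are -43.4 kcal/mol (the propanoyl member) and -42.4 kcal/mol (the ethoxycarbonyl member); with a difference of 1.0 kcal/mol no lower member is named.

On paper, the ethoxycarbonyl member's reaction forwards and the propanoyl member's backwards add up to an exchange, whose energy is the ethoxycarbonyl member's reaction energy less the propanoyl member's.

Between electronic energy and free energy the shifts in reaction energy are -17.6 kcal/mol for the propanoyl member, -15.4 kcal/mol for the ethoxycarbonyl member; the difference reads -1.2 kcal/mol in electronic energy and +1.0 kcal/mol in free energy and so changes by 2.2 kcal/mol.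

For 315 counted pairs from 253 reactions of the class, this change of the kind of energy shifts a reaction energy by 14.8 kcal/mol and the difference within a pair by 0.4 kcal/mol, median sizes; in eight pairs out of ten the difference changes by at most 0.8 kcal/mol; ranking is possible in electronic energy for 240 pairs: in free energy the ranking comes out the same in 216, opposite in none, too close to call in 24; this pair was itself counted for the class.

For one more pair from the class, the difference in electronic energy serves as the estimate in free energy, to within 0.8 kcal/mol eight times out of ten; of the 240 ranked pairs the ranking survives in 216; one reaction energy alone shifts by 14.8 kcal/mol in the median, at least double the 0.4 kcal/mol of a difference; whether the harmonic treatment is right in itself, these counts do not say.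

Held against that rule, this pair's difference changes by 2.2 kcal/mol, outside the rule's 0.8 kcal/mol; the ethoxycarbonyl member lies lower in electronic energy, while in free energy no lower member can be named.

How often such an estimate holds was counted on some computed cases of the class; for further cases it may hold less often.

B3LYP-D3(BJ)/def2-SVP puts the electronic reaction energies too high: on the same geometries ωB97M-V/def2-TZVP gives -32.3 kcal/mol for the propanoyl member and -32.0 kcal/mol for the ethoxycarbonyl member. By those values the two reaction energies are too close to rank. In free energy, by the same corrections as above, they become -49.9 kcal/mol for the propanoyl member and -47.4 kcal/mol for the ethoxycarbonyl member, so there the propanoyl member has the lower reaction energy.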